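`C[C:6]([CH3:4])=[CH:5][CH-:2][N+:7]#[C:10]c1cc(F)cc(F)c1`

Two bonds define this step, H4-C4 and H4-C10, and a sceptic starts by looking at where they lie: `C[C:6]([CH3:4])=[CH:5][CH-:2][N+:7]#[C:10]c1cc(F)cc(F)c1>>C[C:6](=[CH2:4])/[CH:5]=[CH:2]\[N:7]=[CH:10]\c1cc(F)cc(F)c1`. H4-C4 breaks and H4-C10 forms. C4 is a methyl carbon on C6. C10 carries the difluorophenyl ring and is joined to N7 by a triple bond as drawn. How many atoms separate the two ends of the journey? Count along the chain: C4, C6, C5, C2, N7, C10, six atoms from end to end. The step drawn here, read from left to right, is a [1,6] shift of hydrogen from a methyl group, cis to the dipole on the far carbon of the vinyl group, to the nitrile carbon of a C-vinyl nitrile ylide, giving a 2-azatriene.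

The moving hydrogen is one part of the change, and the chain between its two ends has to be redrawn as well. C4-C6 rises to a double bond. C5-C2 rises to a double bond. C6-C5 drops to a single bond, and N7-C10 drops from a triple to a double bond. The formal charges on C2 and N7 are gone in the product as drawn, `C=C(C)/C=C\N=C\c1cc(F)cc(F)c1`.

The drawing puts no price on any of this. What has to be known is how high the saddle point stands, and a second question comes with the first: how far does that number differ from one level to another? The saddle point and the minima on both sides were optimised at B3LYP-D3(BJ)/def2-SVP, and every other level enters as a single point on those optimised structures. The level is B3LYP-D3(BJ)/def2-SVP in the gas phase, the energies are given in electronic energy and a barrier is counted from the reactant at its lowest located minimum, unless something else is named.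

The first number to ask for belongs to the level of the optimisation: the calculation assigns the step a 12.4 kcal/mol barrier at B3LYP-D3(BJ)/def2-SVP in the gas phase, in electronic energy, above the reactant at its lowest located minimum. What do the other levels give? The first single point brings a 15.1 kcal/mol barrier at B3LYP/def2-SVP//B3LYP-D3(BJ)/def2-SVP in the gas phase, in electronic energy, above the reactant at its lowest located minimum. The second yields an 11.1 kcal/mol barrier at PBE0-D3(BJ)/def2-SVP//B3LYP-D3(BJ)/def2-SVP in the gas phase, in electronic energy, above the reactant at its lowest located minimum. The third comes out with a 13.0 kcal/mol barrier at ωB97X-D/def2-SVP//B3LYP-D3(BJ)/def2-SVP in the gas phase, in electronic energy, above the reactant at its lowest located minimum.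

A barrier tells only half the energetic story of a step, so what of the far end, with the hydrogen on C10? The optimisation level returns a reaction energy of -25.3 kcal/mol at B3LYP-D3(BJ)/def2-SVP in the gas phase, in electronic energy, between the reactant and the product, each at its lowest located minimum. The first single point brings a reaction energy of -23.9 kcal/mol at B3LYP/def2-SVP//B3LYP-D3(BJ)/def2-SVP in the gas phase, in electronic energy, between the reactant and the product, each at its lowest located minimum. From the second comes a reaction energy of -24.8 kcal/mol at PBE0-D3(BJ)/def2-SVP//B3LYP-D3(BJ)/def2-SVP in the gas phase, in electronic energy, between the reactant and the product, each at its lowest located minimum. The third closes the set with a reaction energy of -25.9 kcal/mol at ωB97X-D/def2-SVP//B3LYP-D3(BJ)/def2-SVP in the gas phase, in electronic energy, between the reactant and the product, each at its lowest located minimum.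

A careful reader still wants each barrier measured against the level of the optimisation: which way does each one lie, and by how much? Set against B3LYP-D3(BJ)/def2-SVP, B3LYP/def2-SVP//B3LYP-D3(BJ)/def2-SVP raises the barrier, counted from the reactant at its lowest located minimum, by 2.7 kcal/mol; both barriers are in electronic energy in the gas phase. For the second single point, set against B3LYP-D3(BJ)/def2-SVP, PBE0-D3(BJ)/def2-SVP//B3LYP-D3(BJ)/def2-SVP lowers the barrier, counted from the reactant at its lowest located minimum, by 1.3 kcal/mol; both barriers are in electronic energy in the gas phase. For the third, set against B3LYP-D3(BJ)/def2-SVP, ωB97X-D/def2-SVP//B3LYP-D3(BJ)/def2-SVP moves the barrier, counted from the reactant at its lowest located minimum, by 0.6 kcal/mol: the two values count as about the same; both barriers are in electronic energy in the gas phase.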